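`[CH:5]#[N+:2][CH2-:8].C[C:4](C(F)F)=[CH2:7]`

The bonds we have to make are C5-C7 and C8-C4, and we read them off the reaction as drawn, `[CH:5]#[N+:2][CH2-:8].C[C:4](C(F)F)=[CH2:7]>>C[C@:4]1(C(F)F)[CH2:8][N:2]=[CH:5][CH2:7]1`. As drawn, from left to right, this step is a 1,3-dipolar cycloaddition of a nitrile ylide to an alkene. Partner A is `[CH:5]#[N+:2][CH2-:8]`, which bears N2, C5 and C8, and partner B is `[CH2:7]=[C:4](C)C(F)F`, which bears C4 and C7. Two bonds form, and the drawing marks none that breaks. C7-C4 is a double bond on the left of the arrow and drops to a single bond on the right, and N2-C5 drops from a triple bond to a double bond. The product is a ring of five atoms.

Let us look at what sits on the reacting atoms. C4 carries a methyl group and a difluoromethyl group, and C7 is a methylene end. In partner A, C8 is a methylene end as well, C5 carries one hydrogen, and N2 stands between them. The new bonds join C8 to the substituted carbon C4 and C5 to the methylene end C7.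

We put the open questions up on the board. How long are the new bonds at the saddle point, and how far has each come? Which partner gives electrons to the other? What does it cost to bend each partner into shape? How high is the climb, and where does the step end?

We go to the saddle point, which has a single imaginary frequency of 372i cm-1. The optimised structure has 2.37 Å for C5-C7 and 2.53 Å for C8-C4 at the transition state. For scale, the other end of the path has C5-C7 at 1.51 Å at the product end of the path and C8-C4 at 1.56 Å.

Now for progress. The bond orders are of Wiberg's kind, in the IAO basis, at B3LYP-D3(BJ)/def2-SVP. C5-C7 stands at 27% of its change in bond order at the transition state, and C8-C4 stands at 22% of its change in bond order. Which of the two new bonds has come further? At the transition state, C5-C7 and C8-C4 are about equally far along. Among the bonds already present, we find a C7-C4 bond order of 1.63 at the transition state, beside an N2-C8 bond order of 1.48. Where on the path are we? This is an early transition state. As for its shape, the path has a single stage.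

Next, the electrons. We compare the two frontier pairings, and the gap from the HOMO of partner B to the LUMO of partner A at B3LYP-D3(BJ)/def2-SVP, 7.2 eV, is larger than the gap from the HOMO of partner A to the LUMO of partner B at B3LYP-D3(BJ)/def2-SVP, 5.4 eV.

We can turn to energies. Here the level is ωB97M-V/def2-TZVP//B3LYP-D3(BJ)/def2-SVP in the gas phase, energies are told in electronic energy and a barrier is measured from the complex of the two partners, save where something else is named. On the cost of bending the partners, the electronic distortion energy of partner B at B3LYP-D3(BJ)/def2-SVP in the gas phase, 6.3 kcal/mol, is smaller than that of partner A, 10.3 kcal/mol. Against that cost stands an electronic interaction energy of -12.9 kcal/mol between the two distorted partners at the transition state at B3LYP-D3(BJ)/def2-SVP in the gas phase.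

How high is the climb from the complex? The calculation gives a 10.6 kcal/mol barrier in electronic energy above the complex of the two partners at ωB97M-V/def2-TZVP//B3LYP-D3(BJ)/def2-SVP in the gas phase. And where does the step end? It ends with a -73.3 kcal/mol reaction energy in electronic energy between the minima at the two ends of the path at ωB97M-V/def2-TZVP//B3LYP-D3(BJ)/def2-SVP in the gas phase.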